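What sits where, straight off the drawing: the diene `F/[CH:3]=[CH:6]/[CH:9]=[CH2:5]` has a fluorine on C3 at one end and a methylene end at C5. The aldehyde `CCC[CH:7]=[O:8]` has its propyl group on C7, the carbonyl carbon, next to O8. The second member, `N#Cc1cccc([CH:7]=[O:8])c1`, has a 3-cyanophenyl group on that same C7 and meets the same diene.

The whole change is that one group, and it sits directly on an atom that gains a bond. Drawn out for propyl: `F/[CH:3]=[CH:6]/[CH:9]=[CH2:5].CCC[CH:7]=[O:8]>>CCC[C@@H:7]1[C@H:3](F)[CH:6]=[CH:9][CH2:5][O:8]1`. C3-C7 forms and C5-O8 forms, closing a ring of six atoms. C7-O8 drops to a single bond. C3-C6 drops to a single bond, C9-C5 drops to a single bond, and C6-C9 rises to a double bond.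

What should the swap on C7 do? The forecaster reasoned that the carbonyl would be the electron-poor component. It reasoned that lowering the empty orbital of the aldehyde should speed the reaction. Propyl was thought to feed a little density into C7 and to offer no conjugation to the transition state. The forecaster expected the aryl ring to delocalize the partial charges on the aldehyde fragment. It expected the meta cyano group to pull density out of the ring and out of C7. It judged that the conjugation lost from the separated aryl aldehyde would be outweighed by that activation. The forecaster concluded that the 3-cyanophenyl member would have the lower barrier, and it guessed a size for the gap.

The level is ωB97M-V/def2-TZVP//B3LYP-D3(BJ)/def2-SVP in the gas phase, the energies are given in electronic energy and a barrier is counted from the separated molecules, unless something else is named. The blind forecast that the 3-cyanophenyl member would have the lower barrier holds: the barrier in electronic energy above the separated molecules at ωB97M-V/def2-TZVP//B3LYP-D3(BJ)/def2-SVP in the gas phase for the propyl member, 27.4 kcal/mol, is higher than that for the 3-cyanophenyl member, 24.3 kcal/mol. On the size, the blind forecast of 3.0 kcal/mol for the gap by which the 3-cyanophenyl member would lie below the other, both barriers taken in electronic energy above the separated molecules at ωB97M-V/def2-TZVP//B3LYP-D3(BJ)/def2-SVP in the gas phase, came out 0.1 kcal/mol too small, which counts as a hit. Across the swap on C7, the barrier in electronic energy above the separated molecules at ωB97M-V/def2-TZVP//B3LYP-D3(BJ)/def2-SVP in the gas phase of the propyl member lies 3.1 kcal/mol above that of the 3-cyanophenyl member.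

Next, each member's endo transition state, the reacting atoms in a ring of six atoms. The bond orders are of Wiberg's kind, in the IAO basis, at B3LYP-D3(BJ)/def2-SVP. The bond on the carbon that carries the group is C3-C7, so that is the one to start with, along with the mean of the two forming bonds. The two members are about the same in the mean share of their change in bond order that the two forming bonds have made and the share of its change in bond order that C3-C7 has made, all at the transition state. The other forming bond is C5-O8, on the oxygen of the carbonyl. The share of its change in bond order that C5-O8 has made at the transition state of the 3-cyanophenyl member, 43%, is larger than that at the transition state of the propyl member, 37%. Within the 3-cyanophenyl member, C5-O8 and C3-C7 are about equally far along at the transition state of the 3-cyanophenyl member.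

How evenly do the two forming bonds change? The synchronicity at the transition state of the 3-cyanophenyl member, 1.00, is larger than that at the transition state of the propyl member, 0.89. And where does the transition state sit on the path? The transition state is central in both members.

Now the end of the step, ring against separated molecules. The reaction energy in electronic energy between the separate, relaxed molecules of the two sides at ωB97M-V/def2-TZVP//B3LYP-D3(BJ)/def2-SVP in the gas phase for the propyl member, -27.1 kcal/mol, is lower than that for the 3-cyanophenyl member, -25.2 kcal/mol.

Last comes a second pair of barriers: the barrier in electronic energy above the separated molecules at B3LYP-D3(BJ)/def2-SVP in the gas phase for the propyl member, 22.2 kcal/mol, is higher than that for the 3-cyanophenyl member, 18.4 kcal/mol.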